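Diazomethane, a methylene group on a chain of two nitrogens, meets a nitroalkene whose double bond carries a nitro group at one end and a cyclopropyl ring at the other: `[CH2:2]=[N+:7]=[N-:5].O=[N+]([O-])/[CH:6]=[CH:9]/C1CC1>>O=[N+]([O-])[C@@H:6]1[N:5]=[N:7][CH2:2][C@H:9]1C1CC1`. The product as drawn is a five-membered ring that holds a nitrogen-nitrogen double bond. The new bonds are C2-C9 and N5-C6, and both of them form in the same step. In the calculation, where the path begins, the two partners lie side by side in one complex.

Atom by atom, the IAO charge, at B3LYP-D3(BJ)/def2-SVP, in e at the reactant end of the path, then at the transition state, then at the product end: C2 -0.43, -0.27, -0.18; N7 0.23, 0.16, -0.07; N5 -0.14, -0.05, -0.12; C9 -0.07, -0.10, -0.13; C6 -0.13, -0.17, 0.01.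

C2 is the methylene carbon of diazomethane, bonded to the central nitrogen N7 and to two hydrogens. By the computed charges, among the labelled atoms C2 has become more positive by 0.16 e on the way to the transition state, more than any other. Of the whole shift in charge on the labelled atoms the larger part lies after the transition state.

Once more in the order reactant end of the path, transition state, product end, the bonds that change have these Wiberg orders (IAO basis, at B3LYP-D3(BJ)/def2-SVP): C2-C9 0.01, 0.42, 0.98; N5-C6 0.00, 0.21, 0.96; C2-N7 1.46, 1.26, 1.00; C9-C6 1.79, 1.45, 0.98; N7-N5 2.35, 2.36, 1.97.

C9 is the alkene carbon that bears the cyclopropyl ring, and C6 is the alkene carbon that bears the nitro group; N5 is the terminal nitrogen of diazomethane. At the five-atom ring of reacting atoms, of the bonds that form or break, C2-C9, which forms, has come furthest at the transition state, 43% of its change in bond order, and N5-C6, which forms, least, 22%. The synchronicity at the transition state is 0.67: it is counted only over the bonds that form or break (C2-C9 and N5-C6), not over those that only change their order, and 1 would mean that all of them have gone through the same share of their change in bond order. C2 is one of the atoms named above at which two of the changing bonds end, here the new bond to the alkene carbon and the old bond to nitrogen. Added up over the changing bonds that end at one atom, the Wiberg orders at the reactant end of the path, at the transition state and at the product end come to: C2 (C2-C9 and C2-N7): 1.47, 1.68, 1.98, at the transition state neither lowest nor highest by as much as 0.10. For the ring closure of diazomethane onto the nitroalkene, the computed climb comes out as a barrier of 11.0 kcal/mol in electronic energy above the separated molecules at ωB97M-V/def2-TZVP//B3LYP-D3(BJ)/def2-SVP in the gas phase.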